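I read the drawings. Two dienes, `[CH2:6]=[CH:8]/[CH:9]=[CH:1]\OC` and `[CH2:6]=[CH:8]/[CH:9]=[CH:1]\Cl`, each meet the same partner, `[CH2:3]=[CH:5]C=O`. The chain of each diene runs C1, C9, C8, C6. C1 carries the group that varies: methoxy in one member, chloro in the other. The partner has a methylene end, C3, and C5 carries the aldehyde group. Two bonds form: C1-C3 and C6-C5. So the varied group sits directly on an atom that gains a bond. The new ring holds six atoms: C1, C9, C8, C6, C5 and C3. C8-C9 rises to a double bond. C9-C1, C6-C8 and C5-C3 each drop to a single bond. The approach is endo and the diene is s-cis in both members.

What should the group do? The forecaster reasoned that the methoxy group would be a strong donor, and it reasoned that this would narrow the frontier gap to the partner. The forecaster thought that the chloro group would be a much weaker donor. A diene with chlorine on it should behave close to one with no group at all. The placement of the aldehyde group should trim the benefit of a donor. The forecaster concluded that a clear preference for the methoxy member should remain; it also expected less than the full donor advantage.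

Unless something else is named, an energy here is an electronic energy at ωB97M-V/def2-TZVP on geometries from B3LYP-D3(BJ)/def2-SVP in the gas phase, and a barrier is counted from the separated molecules. The blind forecast that the methoxy member would have the lower barrier holds: the barrier in electronic energy above the separated molecules at ωB97M-V/def2-TZVP//B3LYP-D3(BJ)/def2-SVP in the gas phase for the methoxy member, 20.4 kcal/mol, is lower than that for the chloro member, 22.3 kcal/mol. On the size of the gap, the blind forecast of 2.5 kcal/mol for the gap by which the methoxy member would lie below the other, both barriers taken in electronic energy above the separated molecules at ωB97M-V/def2-TZVP//B3LYP-D3(BJ)/def2-SVP in the gas phase, came out 0.6 kcal/mol too large, which counts as a hit. Side by side, the barrier in electronic energy above the separated molecules at ωB97M-V/def2-TZVP//B3LYP-D3(BJ)/def2-SVP in the gas phase of the chloro member lies 1.9 kcal/mol above that of the methoxy member.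

Now I look inside each transition state. The bond orders are of Wiberg's kind, in the IAO basis and the charges are IAO charges, at B3LYP-D3(BJ)/def2-SVP. The group stands on C1. The next bond to ask about is C1-C3. The two members are about the same in the C1-C3 distance, the charge on C6 and the charge on C5, all at the transition state. I commit to that and move on. The other new bond is C6-C5. C6-C5 at the transition state of the chloro member, 2.52 Å, is longer than that bond at the transition state of the methoxy member, 2.42 Å. Within each member I compare the two new bonds. C1-C3 is further along than C6-C5 at the transition state of the methoxy member, and at the transition state of the chloro member, C1-C3 is further along than C6-C5. Where do both sit on the path? The transition state is early in both members.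

I return to the carbon that carries the group. The charge on C1 at the transition state of the methoxy member, 0.09 e, is more positive than that at the transition state of the chloro member, -0.12 e.

Where does the step end? The reaction energy in electronic energy between the separate, relaxed molecules of the two sides at ωB97M-V/def2-TZVP//B3LYP-D3(BJ)/def2-SVP in the gas phase for the chloro member, -46.8 kcal/mol, is lower than that for the methoxy member, -43.1 kcal/mol.

I look once more at the barriers, now on the geometry's own footing. The barrier in electronic energy above the separated molecules at B3LYP-D3(BJ)/def2-SVP in the gas phase for the chloro member, 14.8 kcal/mol, is higher than that for the methoxy member, 13.6 kcal/mol.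

Does the C6-C5 distance at the transition state go with the barrier in this pair?

In this pair the lower barrier in electronic energy above the separated molecules at ωB97M-V/def2-TZVP//B3LYP-D3(BJ)/def2-SVP in the gas phase goes with the shorter C6-C5 distance at the transition state.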